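Case A, `c12[n:1][c:5](-[c:6]3[cH:8]cc(F)c([c:3]3F)F)[c:2](N[CH:7](C)C)n2cc(cc1)Br`, is built on an imidazole ring that shares an edge with a pyridine ring. The pyridine ring carries a bromine, the imidazole ring carries an isopropylamino group, and the bond C5-C6 joins the imidazole ring to a benzene ring with three fluorines. Case B, `c1(C(F)(F)F)c(ccc(c1)-c1nc(n(c1)C)C1CC[N:12]([c:10]2[c:14](-[c:17]3[cH:18]ccc[c:15]3[F:13])[c:11](ncn2)[NH2:9])CC1)F`, is built on a pyrimidine ring, and the bond C14-C17 joins it to a benzene ring with one fluorine. A piperidine ring links the pyrimidine ring to a methylimidazole, and that imidazole holds a phenyl group with a fluorine and a trifluoromethyl group. The neural network potential OrbMol v2 yielded both energies and geometries. Every bond survives the motion, and the start and end forms carry the same drawing. The step, each time, is a biaryl-type turn through the plane. The answer now turns to the atoms that flank each moving bond. Next to the axis of case A, C3 bears a fluorine, C8 bears a hydrogen, C2 bears a nitrogen substituent and N1 is bare. Of the four atoms beside the axis of case B, C15 bears a fluorine, C18 bears a hydrogen, C10 bears a nitrogen substituent and C11 bears an amino group. The benzene side is alike in both molecules. The difference lies on the other side of the axis, where an imidazole ring in case A stands against a pyrimidine ring in case B, and N1 stands against C11. Going through the plane brings C2 of case A past C8 and N1 past C3. Gas-phase electronic energy is meant, measured from the starting form. The passage costs a barrier of 3.0 kcal/mol for case A. One starting conformer of each molecule was followed. The angle between the two ring planes of case A goes from about 45° in the starting form to 18° at the top of the barrier and to about 40° in the final form. At the top of the barrier, where C2 of case A meets C8, H7···H8 is down to 2.09 Å. End minus start of case A comes to 0.7 kcal/mol, and the two count as level. The potential stands in for ωB97M-V with def2-TZVPD. In the flat form of case B C10 lines up with C18, and C11 with C15. The same kind of turn here takes a climb of 17.9 kcal/mol to the saddle point for case B. The twist about C14-C17 of case B moves from about 65° through 4° at the top of the barrier to about 60°. Where C10 of case B passes C18, the nearest approach is N12···H18 at 2.13 Å. On the edge where C11 of case B faces C15, the closest contact at the top of the barrier is H9···F13 at 1.91 Å. In the starting form C14-C17 of case B is 1.49 Å, at the top of the barrier 1.49 Å, in the final form 1.48 Å. End minus start of case B comes to 0.3 kcal/mol, and the two count as level. A single transition state was located in each molecule, and more may exist. Which of the two barriers is the higher one? The barrier of case B is 14.9 kcal/mol higher than that of case A. Case A alone holds the bromine and the isopropylamino group, and case B alone holds the piperidine ring and the methylimidazole. These molecules differ in more than the groups next to the axis.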